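How high does this step climb, and what does its transition state look like: `[CH2:6]=[N+:3]=[N-:9].CCO[C:5]1=[CH:8]CCCC1>>CCO[C@:5]12CCCC[C@H:8]1[CH2:6][N:3]=[N:9]2`?

The first thing the forecaster thought on seeing these structures was that the ethoxy group would push electron density onto C8. It reasoned that C8 would then be the nucleophilic end of the alkene. The forecaster expected C8 to pair with C6, the end of the dipole thought to carry most of its electron-rich character in the frontier orbital. The forecaster argued that the electron-poor terminal nitrogen, N9, would be steered toward C5, the carbon bearing oxygen. From that pairing, C6-C8 was expected to be the tighter contact at the saddle point, and N9-C5 was expected to be the looser one.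

For the height of the climb, the forecaster reasoned from three costs. The forecaster judged the orbital match to be unfavourable, because an electron-rich alkene would be meeting a dipole with high-lying frontier orbitals. C5 should add a further cost, since it would become a fully substituted carbon in a fused bicyclic system. The forecaster also expected a penalty in free energy, since two molecules would lose translational and rotational freedom on combining. The forecaster concluded that these costs would lead to a single estimate of the barrier. The forecaster pictured both forming bonds as partway to their final lengths, so the transition state should sit between the extremes.

Now let us go through it properly, starting from the drawing.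

As drawn, from left to right, this step is a 1,3-dipolar cycloaddition of a diazo compound to an alkene.

Partner A is `[CH2:6]=[N+:3]=[N-:9]`, which bears N3, C6 and N9, and partner B is `CCO[C:5]1=[CH:8]CCCC1`, which bears C5 and C8.

Two bonds form, C6-C8 and N9-C5. As drawn, C6-N3 drops to a single bond, and C8-C5 drops to a single bond as well. The new ring contains C6, N3, N9, C5 and C8, and it shares C8-C5 with the six-membered carbon ring, which stays in place. The ethoxy group stays on C5 throughout.

The path runs in one stage, and its saddle point has a single imaginary frequency of 502i cm-1.

Take the carbon-carbon contact now. The closed ring has a C6-C8 distance of 1.53 Å at the product end of the path, and the saddle point has a C6-C8 distance of 2.21 Å at the transition state. The forecast of 2.20 Å for C6-C8 came out 0.01 Å too short, which counts as a hit.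

The contact at the nitrogen end comes next. The closed ring has an N9-C5 distance of 1.52 Å at the product end of the path, and the saddle point has an N9-C5 distance of 2.37 Å at the transition state. The forecast of 2.52 Å for N9-C5 came out 0.15 Å too long, which counts as a hit.

Now for the bond orders: the charges are IAO charges and the bond orders are of Wiberg's kind, in the IAO basis, at B3LYP-D3(BJ)/def2-SVP. The saddle point has C6-C8 with a bond order of 0.36 at the transition state and N9-C5 with a bond order of 0.25. Elsewhere among the reacting atoms it has C6-N3 with a bond order of 1.30, C8-C5 with a bond order of 1.49 and N3-N9 with a bond order of 2.23. The calculation also assigns a synchronicity of 0.86 at the transition state. Counted as progress, C6-C8 has covered 37% of the way to its product bond order at the transition state, and N9-C5 has covered 27% of the way to its product bond order. The two forming bonds have made 32% of their change in bond order on average. The blind forecast that the transition state would be central does not hold: the saddle point is early.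

Now the energy of the climb. Unless the sentence names something else, read every energy as free energy (harmonic, 1 atm) at ωB97M-V/def2-TZVP on geometries from B3LYP-D3(BJ)/def2-SVP in the gas phase and every barrier as measured from the separated molecules.

In electronic energy, the 21.4 kcal/mol of electronic energy to distort partner A, the 13.3 kcal/mol of electronic energy to distort partner B and the electronic interaction energy of -14.8 kcal/mol between them add up to the barrier of 19.9 kcal/mol in electronic energy above the separated molecules at B3LYP-D3(BJ)/def2-SVP in the gas phase.

Going from the gas phase to the SMD (solvation model based on density) continuum model of acetonitrile at B3LYP-D3(BJ)/def2-SVP, in electronic energy, moves the barrier, counted from the separated molecules, by 0.1 kcal/mol: the two values count as about the same.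

The step as a whole comes with a reaction energy that comes to -18.0 kcal/mol between the separate, relaxed molecules of the two sides, in free energy (harmonic, 1 atm) at ωB97M-V/def2-TZVP//B3LYP-D3(BJ)/def2-SVP in the gas phase.

Finally, the free-energy barrier itself: the barrier in free energy (harmonic, 1 atm) above the separated molecules in the gas phase, always with the saddle point and the minima on both sides as optimised at B3LYP-D3(BJ)/def2-SVP, comes to 33.1 kcal/mol at B3LYP-D3(BJ)/def2-SVP, 31.2 kcal/mol at B3LYP-D3(BJ)/6-31G(d), 35.5 kcal/mol at B3LYP-D3(BJ)/def2-TZVP, 39.4 kcal/mol at ωB97X-D/def2-TZVP and 37.4 kcal/mol at ωB97M-V/def2-TZVP. The blind forecast of 30.0 kcal/mol for the barrier in free energy (harmonic, 1 atm) above the separated molecules at ωB97M-V/def2-TZVP//B3LYP-D3(BJ)/def2-SVP in the gas phase came out 7.4 kcal/mol too low.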